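A: Start with the groups on the reacting atoms in `N#Cc1cccc([C:7]2=[C:5](Cl)[C@H:8]3CC[C@@H:9]2[C:3]3=[O:1])c1>>N#Cc1cccc([C:7]2=[CH:9]CC[CH:8]=[C:5]2Cl)c1.[C-:3]#[O+:1]`. Chlorine sits on C5, and a benzene ring bearing a cyano group sits on C7. C5 and C7 are joined by a double bond.

B: And the carbonyl?

A: C3 is the carbonyl carbon, double-bonded to O1 and bonded to both C8 and C9. C8 stands next to C5, C9 stands next to C7, and two methylene groups link C8 to C9.

B: Which bonds change?

A: C8-C3 and C9-C3 break, and C3 leaves with O1 as carbon monoxide. C8-C5 and C7-C9 rise to double bonds, and C5-C7 drops to a single bond. The step drawn here, read from left to right, is a cheletropic loss of carbon monoxide from a cyclic ketone to a diene.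

B: What would one expect from the structures alone?

A: The forecaster reasoned that C3 would let go of C8 and C9 in a single event. It expected the orbitals developing on C8 and C9 to overlap with the C5-C7 double bond. That help should make the climb easier than an ordinary carbon-carbon cleavage of a ketone.

B: And the energy of the whole step?

A: The forecaster thought the small bond angle at C3 would be relieved. It argued that two carbon-carbon single bonds would be traded for a new double bond and the strong triple bond of carbon monoxide. It expected a downhill step on electronic energy alone.

B: Then what do we mean by the barrier?

A: The level is ωB97M-V/def2-TZVP//B3LYP-D3(BJ)/def2-SVP in the gas phase and the energies are given in electronic energy, unless something else is named; a barrier is counted from the reactant at its lowest located minimum. The calculation gives a 38.5 kcal/mol barrier in electronic energy above the reactant at its lowest located minimum at ωB97M-V/def2-TZVP//B3LYP-D3(BJ)/def2-SVP in the gas phase. The blind forecast of 28.0 kcal/mol for the barrier in electronic energy above the reactant at its lowest located minimum at ωB97M-V/def2-TZVP//B3LYP-D3(BJ)/def2-SVP in the gas phase came out 10.5 kcal/mol too low.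

B: From what other point can the count begin?

A: The minimum at the reactant end of the path is a starting point of its own. Counted from there, the computed path has a 37.9 kcal/mol barrier in electronic energy above the minimum at the reactant end of the path at ωB97M-V/def2-TZVP//B3LYP-D3(BJ)/def2-SVP in the gas phase.

B: Now keep the geometries and change the level.

A: The barrier in electronic energy above the reactant at its lowest located minimum in the gas phase, always with the saddle point and the minima on both sides as optimised at B3LYP-D3(BJ)/def2-SVP, comes to 36.2 kcal/mol at B3LYP-D3(BJ)/def2-SVP, 34.6 kcal/mol at B3LYP-D3(BJ)/6-31G(d), 33.0 kcal/mol at B3LYP-D3(BJ)/def2-TZVP and 38.5 kcal/mol at ωB97M-V/def2-TZVP.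

B: And against the level of the geometry itself?

A: Set against B3LYP-D3(BJ)/def2-SVP, B3LYP-D3(BJ)/6-31G(d)//B3LYP-D3(BJ)/def2-SVP lowers the barrier, counted from the reactant at its lowest located minimum, by 1.6 kcal/mol, both in electronic energy in the gas phase. Next, set against B3LYP-D3(BJ)/def2-SVP, B3LYP-D3(BJ)/def2-TZVP//B3LYP-D3(BJ)/def2-SVP lowers the barrier, counted from the reactant at its lowest located minimum, by 3.1 kcal/mol, both in electronic energy in the gas phase.

B: What happens once a continuum surrounds the molecule?

A: Take the four cases in turn. First, going from the gas phase to a conductor-like polarizable continuum model of toluene at B3LYP-D3(BJ)/def2-SVP, in electronic energy, moves the barrier, counted from the reactant at its lowest located minimum, by 0.7 kcal/mol, which counts as about the same. Second, going from the gas phase to the SMD (solvation model based on density) continuum model of toluene at B3LYP-D3(BJ)/def2-SVP, in electronic energy, raises the barrier, counted from the reactant at its lowest located minimum, by 1.9 kcal/mol. Third, going from the gas phase to a conductor-like polarizable continuum model of acetonitrile at B3LYP-D3(BJ)/def2-SVP, in electronic energy, raises the barrier, counted from the reactant at its lowest located minimum, by 1.2 kcal/mol. Fourth, going from the gas phase to the SMD (solvation model based on density) continuum model of acetonitrile at B3LYP-D3(BJ)/def2-SVP, in electronic energy, raises the barrier, counted from the reactant at its lowest located minimum, by 2.3 kcal/mol.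

B: Where does the step lead?

A: The path has a 6.8 kcal/mol reaction energy in electronic energy between the minima at the two ends of the path at ωB97M-V/def2-TZVP//B3LYP-D3(BJ)/def2-SVP in the gas phase. It also has a 9.7 kcal/mol reaction energy in electronic energy between the minima at the two ends of the path at B3LYP-D3(BJ)/def2-SVP in the gas phase. The step carries an 8.7 kcal/mol reaction energy in electronic energy between the separate, relaxed molecules of the two sides at ωB97M-V/def2-TZVP//B3LYP-D3(BJ)/def2-SVP in the gas phase. The blind forecast of -17.0 kcal/mol for the reaction energy in electronic energy between the separate, relaxed molecules of the two sides at ωB97M-V/def2-TZVP//B3LYP-D3(BJ)/def2-SVP in the gas phase came out 25.7 kcal/mol too low.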